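`CC[C@H:6](COC(C)=O)[C:8](=O)[N:9]=[N+:7]=[N-:3]`

Let's start with the drawing. C6 is a stereocentre bearing a hydrogen, an ethyl group and a methylene that carries an acetate ester. Its fourth neighbour is the carbonyl carbon C8, and C8 holds the azide chain, which runs from N9 through N7 to N3. Here is the step as drawn: `CC[C@H:6](COC(C)=O)[C:8](=O)[N:9]=[N+:7]=[N-:3]>>CC[C@H:6](COC(C)=O)[N:9]=[C:8]=O.[N:7]#[N:3]`. The step drawn here, read from left to right, is a Curtius rearrangement.

What has to change? C6-C8 breaks and C6-N9 forms, so C6 ends up on nitrogen. N9-N7 breaks as well, and N7 and N3 leave as a molecule of nitrogen. C8-N9 rises to a double bond, and N7-N3 goes from the double bond as drawn to a triple bond. Count them: two bonds break and one forms, with those two order changes in the same step.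

Now you have three questions. How high is the barrier of this step? From which point do you count it? And how far does the number move when you change the level of theory or place a solvent model around the molecule?

Let's fix the terms: the level is ωB97M-V/def2-TZVP//B3LYP-D3(BJ)/def2-SVP in the gas phase and the energies are given in electronic energy, unless something else is named; a barrier is counted from the reactant at its lowest located minimum. The calculation gives a barrier of 27.2 kcal/mol in electronic energy above the reactant at its lowest located minimum at ωB97M-V/def2-TZVP//B3LYP-D3(BJ)/def2-SVP in the gas phase.

Is there a second starting point? Yes, the reactant end of the path is a starting point of its own. Count from there, and you get a barrier of 25.7 kcal/mol in electronic energy above the minimum at the reactant end of the path at ωB97M-V/def2-TZVP//B3LYP-D3(BJ)/def2-SVP in the gas phase.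

Next, keep the geometries and vary the level. The barrier in electronic energy above the reactant at its lowest located minimum in the gas phase, always with the saddle point and the minima on both sides as optimised at B3LYP-D3(BJ)/def2-SVP, comes to 35.2 kcal/mol at B3LYP-D3(BJ)/def2-SVP, 28.7 kcal/mol at B3LYP/6-31G(d), 31.1 kcal/mol at M06-2X/def2-TZVP and 27.2 kcal/mol at ωB97M-V/def2-TZVP. What does that look like against the level of the geometries themselves? Set against B3LYP-D3(BJ)/def2-SVP, B3LYP/6-31G(d)//B3LYP-D3(BJ)/def2-SVP lowers the barrier, counted from the reactant at its lowest located minimum, by 6.5 kcal/mol, both in electronic energy in the gas phase. Set against B3LYP-D3(BJ)/def2-SVP, M06-2X/def2-TZVP//B3LYP-D3(BJ)/def2-SVP lowers the barrier, counted from the reactant at its lowest located minimum, by 4.1 kcal/mol, both in electronic energy in the gas phase.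

And the solvent models? Going from the gas phase to a conductor-like polarizable continuum model of acetonitrile at B3LYP-D3(BJ)/def2-SVP, in electronic energy, lowers the barrier, counted from the reactant at its lowest located minimum, by 1.4 kcal/mol. Swap the model, and going from the gas phase to the SMD (solvation model based on density) continuum model of acetonitrile at B3LYP-D3(BJ)/def2-SVP, in electronic energy, moves the barrier, counted from the reactant at its lowest located minimum, by 0.3 kcal/mol, which counts as about the same. Change the solvent, and going from the gas phase to a conductor-like polarizable continuum model of toluene at B3LYP-D3(BJ)/def2-SVP, in electronic energy, moves the barrier, counted from the reactant at its lowest located minimum, by 0.8 kcal/mol, which counts as about the same. Swap the model once more, and going from the gas phase to the SMD (solvation model based on density) continuum model of toluene at B3LYP-D3(BJ)/def2-SVP, in electronic energy, moves the barrier, counted from the reactant at its lowest located minimum, by 0.1 kcal/mol, which counts as about the same.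

Where does the step lead? The step has a -47.3 kcal/mol reaction energy in electronic energy between the minima at the two ends of the path at B3LYP-D3(BJ)/def2-SVP in the gas phase. It also has a -55.0 kcal/mol reaction energy in electronic energy between the minima at the two ends of the path at ωB97M-V/def2-TZVP//B3LYP-D3(BJ)/def2-SVP in the gas phase.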